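Read as drawn, `C#[C:1][C:7](=O)[N:3]=[C:2]=N>>[H]/N=[C:2](\[C:1]#C)[N:3]=[C:7]=O` puts an ethynyl group and an oxygen on C7, with N3 standing between C7 and C2, and a terminal nitrogen on C2. What changes in this step is this: a carbon-carbon bond forms, a carbon-carbon bond breaks, a carbon-nitrogen single bond becomes a double bond and a carbon-nitrogen double bond becomes a single bond; the class of this step holds steps that start from one molecule, taken from two public data sets and computed anew, that share one pattern of such changes with it. The class takes in which changing bonds share an atom and leaves out all else in a structure; in size the members go up to 10 non-hydrogen atoms. The reactant is an open-chain acyl carbodiimide. Its carbonyl carbon C7 is singly bonded to N3 and carries the alkyne through C1, the internal alkyne carbon, whose partner at the chain end bears one hydrogen. N3 is doubly bonded to C2, and C2 is doubly bonded to the terminal nitrogen, which bears one hydrogen. C2 is the central carbon of this cumulated unit and has no substituent other than its two nitrogens. C1 and C2 are unbonded in the reactant, separated by C7 and N3. C1 changes its carbon partner: C7-C1 breaks and C2-C1 forms. C7-N3 rises to a double bond and N3-C2 drops to a single bond. At the saddle point C1, C2, N3 and C7 form a ring of four atoms, and the oxygen on C7 and the terminal nitrogen on C2 stand outside that ring. What is new in the product is an isocyanate at C7 and, at C2, an imine carbon bearing the alkyne. Measured from the minimum at the reactant end of the path, the two barriers share one level, B3LYP-D3(BJ)/def2-SVP, which also gave geometries and harmonic frequencies; the gas counts as ideal, 1 atm, 298.15 K; in this class one molecule passes through the saddle point. A free energy of activation holds more than the electronic barrier: the changes in zero-point energy and thermal enthalpy, and the entropy change times minus the temperature. For this step the calculation gives 47.2 kcal/mol in electronic energy and 46.7 kcal/mol in free energy: its correction is -0.5 kcal/mol. 139 steps of the class are counted: their median correction is -2.2 kcal/mol, and four of five run from -4.0 kcal/mol to -0.6 kcal/mol; this step's correction lies over that range. For a further step of the class: its electronic barrier less 2.2 kcal/mol, margin 1.8 kcal/mol: enough in at least four of five counted steps. 47.2 kcal/mol less 2.2 kcal/mol leaves 45.0 kcal/mol; computed: 46.7 kcal/mol; the gap, 1.7 kcal/mol, lies inside the margin; the margin is the longer of that range's two sides from the median, so a step beyond the end nearer the median can still lie inside it.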